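Bonds to break in `C[C@@H]1[C@@H](C(=O)N(C)C)[C@@:3]2(C)[N:4]=[N:9][C@@H:5]1[N:8]=[N:1]2>>C[C@@H]1[C@@H](C(=O)N(C)C)[C:3](C)=[N:4][N:9]=[CH:5]1.[N:8]#[N:1]`: C3-N1 and N8-C5, and no bond forms between atoms that were unconnected. Note for later: the reactant is a single molecule, and C3 and C5 have no direct bond between them. Three separate links run from one to the other. One is the double-bonded nitrogen pair N4 and N9, with N4 on C3 and N9 on C5. Another is the double-bonded nitrogen pair N1 and N8, with N1 on C3 and N8 on C5. The third is a pair of bonded ring carbons, neither of them labelled. Substituents as drawn: C3 carries a methyl group, and C5 carries a hydrogen. The ring carbon bonded to C3 carries the dimethylamide group, attached through its carbonyl carbon, plus a hydrogen. The ring carbon bonded to C5 carries a methyl group and a hydrogen. None of the four nitrogens has a substituent. The two breaking bonds release N1 and N8 as dinitrogen, where N1-N8 rises to a triple bond. The other product is a six-membered ring: C3-N4 rises to a double bond, C5-N9 rises to a double bond, and N9-N4 drops to a single bond. C3 now has N4 as its one nitrogen neighbour, and C5 has N9 as its one.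
For this reaction's class there is a card (the numbers of one class's reactions, counted together), made from 30 reactions that we computed ourselves; as drawn, each is a retro-Diels-Alder loss of dinitrogen from the bridged adduct of an azine and an alkene or allene; without exception they start from the adduct of 3-methyl-1,2,4,5-tetrazine and an (E)-1,2-disubstituted alkene. All energies here are electronic, at ωB97M-V/def2-TZVP//B3LYP-D3(BJ)/def2-SVP in the gas phase, and a barrier is measured from the minimum at the reactant end of the path. The card's median barrier is 12.0 kcal/mol, and eight of ten of its barriers lie between 11.4 kcal/mol and 13.0 kcal/mol. With each member left out in turn, the median of the others misses its barrier by 0.6 kcal/mol on the mean and comes within two kcal/mol for 100% of them. Made without this reaction, the estimate is 12.0 kcal/mol. Computed for this reaction itself, the barrier is 12.5 kcal/mol. Against the card's middle eight tenths this barrier lies inside the span. By 0.5 kcal/mol the estimate is too low: a miss about as large as the card's mean error, 0.6 kcal/mol. The card tells the two breaking bonds by their length: in each of its reactions the shorter one and the longer one; at the saddle point, in eight of ten of the card's reactions the shorter breaking bond (N8-C5 here) measures between 1.77 Å and 1.81 Å; the card's estimate is 1.79 Å, the calculated length 1.78 Å; in eight of ten of the card's reactions the longer breaking bond (C3-N1 here) measures between 1.81 Å and 1.85 Å; the card's estimate is 1.83 Å, the calculated length 1.85 Å.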